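In `Br[C:1](=[CH2:8])[CH:3]=[O:5].CCO[CH:9]=[CH2:6]>>CCO[C@@H:9]1[O:5][CH:3]=[C:1](Br)[CH2:8][CH2:6]1`, the bonds that have to be made are C8-C6, between the two methylene ends, and O5-C9, between the aldehyde oxygen and the ether carbon of the alkene. As drawn, from left to right, this step is a hetero-Diels-Alder reaction of a heterodiene with an alkene. The heterodiene is `[CH2:8]=[C:1](Br)[CH:3]=[O:5]`, an unsaturated aldehyde: its four-atom chain of C8, C1, C3 and O5 carries a double bond at each end, C8-C1 and C3-O5, and a bromine atom stands on C1. The alkene is `[CH2:6]=[CH:9]OCC`, ethyl vinyl ether, whose double bond C6-C9 has the ethoxy group on C9 and ends in the methylene carbon C6. The product `CCO[C@H:9]1[CH2:6][CH2:8][C:1](Br)=[CH:3][O:5]1` is a single molecule, a dihydropyran with a six-membered ring of O5, C3, C1, C8, C6 and C9. No bond is lost outright. Each of C8-C1, C3-O5 and C6-C9 drops to a single bond, while C1-C3 rises to a double bond. The bromine atom now stands on that new double bond, whose other carbon, C3, is bonded to the ring oxygen O5, which makes this part of the ring an enol ether. C9 is an acetal carbon, bearing the ethoxy group and the ring oxygen O5, and it is the one stereocentre of the product, with the configuration as drawn. The level is B3LYP-D3(BJ)/def2-SVP in the gas phase, for geometries and harmonic frequencies too; for both reaction energies the reactant side's energy is taken off the product side's: a difference between the separate, relaxed molecules of the two sides; in this class two molecules become one. The correction of this step is +5.5 kcal/mol: its reaction energy is -36.2 kcal/mol in electronic energy and -30.7 kcal/mol with zero-point energy. The correction is a change in zero-point energy, the energy that every vibration keeps even at absolute zero: two molecules end as one, so free motion has turned into further vibrations, and the product side holds more zero-point energy. Taking every class together, over 22,029 computed steps in which two molecules become one, none larger than 28 non-hydrogen atoms, the median correction is +4.5 kcal/mol, four in five from +3.4 kcal/mol to +5.6 kcal/mol; for a step whose class is not counted, that gives: electronic reaction energy plus 4.5 kcal/mol, margin 1.1 kcal/mol. That count is mostly of cycloadditions, though, and a whole class of any kind can lie outside its margin. Counting this class alone, 174 steps give a median correction of +5.3 kcal/mol, four in five between +4.9 kcal/mol and +6.0 kcal/mol; this step's own correction lies inside that range. With the class known, add 5.3 kcal/mol to a further step's electronic reaction energy to get the one with zero-point energy, with a margin of 0.7 kcal/mol, as far as that range reaches from the median; what the margin covers is the correction's spread, not the error of a reaction energy. On this step the coarser rule gives -31.7 kcal/mol against -30.7 kcal/mol computed: 1.0 kcal/mol apart, inside the coarser rule's margin of 1.1 kcal/mol. The class's rule on this step: -36.2 kcal/mol plus 5.3 kcal/mol gives -30.9 kcal/mol, 0.2 kcal/mol from the computed -30.7 kcal/mol, inside the class's margin of 0.7 kcal/mol; of the two the class's rule lands nearer.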